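The groups on the two partners can be read straight from the drawing. In the diene `Cl[C:3]([CH:7]=[CH2:2])=[CH2:1]` the chlorine sits on C3, and C3 carries the methylene end C1 directly; the other methylene end, C2, hangs on C7. In the dienophile `C/[CH:5]=[CH:8]/C=O` a methyl group sits on C5 and a formyl group on C8. Each partner has two different ends, and they can meet in two ways.

The para pairing joins them like this: `Cl[C:3]([CH:7]=[CH2:2])=[CH2:1].C/[CH:5]=[CH:8]/C=O>>C[C@H:5]1[CH2:1][C:3](Cl)=[CH:7][CH2:2][C@@H:8]1C=O`. Two bonds form, C2-C8 and C1-C5. C7-C3 rises to a double bond, while C2-C7, C3-C1 and C8-C5 each drop to a single bond. In the para product `C[C@H:5]1[CH2:1][C:3](Cl)=[CH:7][CH2:2][C@@H:8]1C=O` the methylene C1 stands between C3 and the methyl-bearing C5. The meta pairing swaps the ends: `Cl[C:3]([CH:7]=[CH2:2])=[CH2:1].C/[CH:5]=[CH:8]/C=O>>C[C@H:5]1[CH2:2][CH:7]=[C:3](Cl)[CH2:1][C@@H:8]1C=O`. Here C2-C5 and C1-C8 are the two bonds that form, and the other bonds change as in the para pairing. In the meta product `C[C@H:5]1[CH2:2][CH:7]=[C:3](Cl)[CH2:1][C@@H:8]1C=O` the methylene C1 stands between C3 and the formyl-bearing C8.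

Each pairing comes in two shapes, endo and exo, with the formyl group as the reference. That gives four paths: endo para, exo para, exo meta and endo meta. In each, the reacting atoms form a ring of six atoms at the transition state. How far has each new bond come there? How high is each barrier? Can the calculation separate the two para paths from each other?

On terms, by bond order is meant the Wiberg bond order in the IAO basis, by charge the IAO charge, at B3LYP-D3(BJ)/def2-SVP. Take the para pairing. C2-C8 has covered 24% of the way to its product bond order at the transition state of the endo para path, while C1-C5 has covered 46% of the way to its product bond order. C2-C8 has covered 25% of the way to its product bond order at the transition state of the exo para path, while C1-C5 has covered 48% of the way to its product bond order.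

Now the heights. Unless the sentence names something else, read every energy as electronic energy at ωB97M-V/def2-TZVP on geometries from B3LYP-D3(BJ)/def2-SVP in the gas phase and every barrier as measured from the separated molecules. Computed, the climb comes out as a barrier of 19.6 kcal/mol in electronic energy above the separated molecules at ωB97M-V/def2-TZVP//B3LYP-D3(BJ)/def2-SVP in the gas phase on the endo para path. Next comes a barrier of 18.6 kcal/mol in electronic energy above the separated molecules at ωB97M-V/def2-TZVP//B3LYP-D3(BJ)/def2-SVP in the gas phase on the exo para path.

The meta pairing is next. C2-C5 has covered 44% of the way to its product bond order at the transition state of the exo meta path, while C1-C8 has covered 28% of the way to its product bond order. C2-C5 has covered 45% of the way to its product bond order at the transition state of the endo meta path, while C1-C8 has covered 26% of the way to its product bond order. For the heights, the calculation arrives at a barrier of 19.6 kcal/mol in electronic energy above the separated molecules at ωB97M-V/def2-TZVP//B3LYP-D3(BJ)/def2-SVP in the gas phase on the exo meta path. Alongside it stands a barrier of 19.8 kcal/mol in electronic energy above the separated molecules at ωB97M-V/def2-TZVP//B3LYP-D3(BJ)/def2-SVP in the gas phase on the endo meta path.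

Do the para paths separate? The barrier in electronic energy above the separated molecules at ωB97M-V/def2-TZVP//B3LYP-D3(BJ)/def2-SVP in the gas phase of the endo para path and that of the exo para path lie 1.0 kcal/mol apart, which counts as about the same. The exo para path and the endo para path lie too close to name a winner.

And across the pairings? The barrier in electronic energy above the separated molecules at ωB97M-V/def2-TZVP//B3LYP-D3(BJ)/def2-SVP in the gas phase on the exo para path, 18.6 kcal/mol, is lower than that on the endo meta path, 19.8 kcal/mol. The barrier in electronic energy above the separated molecules at ωB97M-V/def2-TZVP//B3LYP-D3(BJ)/def2-SVP in the gas phase on the endo para path, 19.6 kcal/mol, and that on the exo meta path, 19.6 kcal/mol, are about the same. The whole series shows a range of 1.2 kcal/mol between the lowest and the highest value of the barrier in electronic energy above the separated molecules at ωB97M-V/def2-TZVP//B3LYP-D3(BJ)/def2-SVP in the gas phase in the series.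

Which of the two new bonds has come further at each transition state? At the transition state of the endo para path, C1-C5 is further along than C2-C8, and at the transition state of the exo para path, C2-C8 is less advanced than C1-C5. For the meta pairing, at the transition state of the endo meta path, C2-C5 is further along than C1-C8, and at the transition state of the exo meta path, C1-C8 is less advanced than C2-C5.

How far along the reaction do these structures stand? The transition state is early in all four paths.

The products remain to be compared. In rising order of the reaction energy in electronic energy between the separate, relaxed molecules of the two sides at ωB97M-V/def2-TZVP//B3LYP-D3(BJ)/def2-SVP in the gas phase: the endo para path, -43.9 kcal/mol, and the exo para path, -43.9 kcal/mol, and the endo meta path, -43.7 kcal/mol, and the exo meta path, -43.7 kcal/mol, about the same.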